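The bonds to account for in `CC(C)C[C:2]1=[CH:8][CH2:1][C:4](=[O:7])[CH2:9]1>>CC(C)C[C:2]([CH:8]=[CH2:1])=[CH2:9].[C-:4]#[O+:7]` are C1-C4 and C9-C4, and both break.

The step drawn here, read from left to right, is a cheletropic loss of carbon monoxide from a cyclic ketone to a diene.

The reactant, `CC(C)C[C:2]1=[CH:8][CH2:1][C:4](=[O:7])[CH2:9]1`, is a five-membered ring ketone with one double bond in the ring and one side chain on it. It splits into two molecules, the diene `C=CC(=C)CC(C)C` and carbon monoxide, `[C-:4]#[O+:7]`. All eight carbons other than C4 stay in the diene.

The carbonyl carbon C4 is the atom that leaves the ring, and it takes O7 with it. In the ketone C4 is bonded to three atoms: O7, C1 and C9. Its two ring bonds are the two that break, so C4 ends up bonded to O7 alone. C4 bears no substituent beyond the oxygen, and neither C1 nor C9 bears one: both are methylene carbons, each with two hydrogens.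

The remaining ring atoms, C2 and C8, are joined by the double bond of the ketone. C8 carries one hydrogen and is bonded to C1. C2 carries the isobutyl group, a methylene linked to a carbon with two methyl groups, and is bonded to C9. The ring is therefore unsymmetrically substituted as drawn: the carbon next to C9 bears the side chain, and the carbon next to C1 bears a hydrogen.

With C4 gone, C1 and C9 are the ends of an open four-carbon chain running C1, C8, C2, C9. In the diene, C1-C8 rises to a double bond, C2-C9 rises to a double bond, and C8-C2 drops to a single bond. C1 and C9 each keep their two hydrogens and become the methylene ends of the diene. C8 keeps its hydrogen, and C2 keeps the isobutyl group, which now stands on an inner carbon of the diene. The drawn equation fixes the two ends of the step and says nothing of the route between them. The bond C4-O7, drawn double in the ketone, is drawn triple in carbon monoxide, where C4 carries the formal negative charge and O7 the formal positive one.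

At B3LYP-D3(BJ)/def2-SVP in the gas phase: electronic energies, counted from the minimum at the reactant end of the path; a bond's progress is the share made of its change in Wiberg bond order between the path's two ends.

52.9 kcal/mol is the barrier, +28.8 kcal/mol the reaction energy.

At the saddle point C1-C4 measures 2.13 Å (bond order 0.40) and C9-C4 measures 2.12 Å (bond order 0.41).

On the mean the two breaking bonds have come 58% of their way at the saddle point; the 389 steps of its class computed alike show a median of 58%, eight of ten between 56% and 60%: this step lies inside that span.

Up to a reaction energy of +28.9 kcal/mol, their median, these steps make up the less uphill half, with saddle points at a median of 57%; the other half at 58%: within a point of each other: in this class the two halves do not part; this step is of the less uphill half.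

Beside two other classes computed alike, from the most downhill on, each with its median reaction energy and the median of how far the bonds have come at its saddle points: 39 steps of the kind a ring closure of an N-imidoyl nitrile imine to a 4H-1,2,4-triazole: -50.8 kcal/mol, 11%; 176 steps of the kind a six-electron ring closure of a dienylketene to a cyclohexa-2,4-dienone: -29.4 kcal/mol, 26%; this step's own class, 389 steps: +28.9 kcal/mol, 58%.

Eight of ten or more of the steps of this step's class keep within 2 points of its median; allow for as much on a next step of the class. For steps of this kind the more reliable ωB97M-V/def2-TZVP puts the reaction energy about 4 kcal/mol lower than B3LYP-D3(BJ)/def2-SVP does, which would make it about +25 kcal/mol for this step. At ωB97M-V/def2-TZVP the median reaction energy for this step's class would be about +25 kcal/mol in place of +28.9 kcal/mol. At ωB97M-V/def2-TZVP the median reaction energy for the ring closure of an N-imidoyl nitrile imine to a 4H-1,2,4-triazole would be about -59 kcal/mol in place of -50.8 kcal/mol.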